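`COC(OC)[C@H](C)[c:1]1[n:2][s:9][c:7](=O)[o:3]1>>COC(OC)[C@H](C)[C:1]#[N+:2][S-:9].O=[C:7]=[O:3]`

`CC(=O)[C@@H](C)[c:1]1[n:2][s:9][c:7](=O)[o:3]1>>CC(=O)[C@@H](C)[C:1]#[N+:2][S-:9].O=[C:7]=[O:3]`

The pair shown is made of two reactions of a single class: each time, from left to right as drawn, a loss of carbon dioxide from a 1,3,4-oxathiazol-2-one to a nitrile sulfide.

Apart from the opposite configuration drawn at the lone stereocentre, which does not affect the energies, one group is the single change between the two drawings: the dimethoxymethyl member has a carbon bearing two methoxy groups and one hydrogen, and the acetyl member has a ketone carbonyl bearing a methyl group in that position. On the left-hand side, each member is one molecule built around a five-membered ring. Going round that ring, the atoms run C1, N2, S9, C7, O3 and back to C1, and C7 also bears a carbonyl oxygen outside the ring. The right-hand side of each member holds two molecules. One is an open chain ending in C1, N2 and S9, with a positive charge drawn on N2 and a negative charge on S9. The other is carbon dioxide, made up of C7, O3 and the carbonyl oxygen of C7. Two bonds are gone: C1-O3 and S9-C7. The right-hand side has a triple bond drawn for C1-N2 and a double bond drawn for C7-O3. The changed group stands on the carbon attached to C1, a carbon that also bears a methyl group and a hydrogen. This places it two bonds from C1, on both sides of both reactions.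

The reaction energies compared are electronic ones, for the gas phase; at neither level is a structure relaxed again: reactants and products stand as optimised at B3LYP-D3(BJ)/def2-SVP; either member's reaction energy is a difference between the separate, relaxed molecules of the two sides: right-hand side less left-hand side; lower means further towards the negative; at 1.0 kcal/mol or less apart, two reaction energies are too close to call.

The dimethoxymethyl member has a reaction energy of 15.2 kcal/mol at B3LYP-D3(BJ)/def2-SVP, the acetyl member one of 16.2 kcal/mol; with a difference of 1.0 kcal/mol no lower member is named.

The dimethoxymethyl member's reaction energy at ωB97M-V/def2-TZVP amounts to 21.3 kcal/mol, the acetyl member's to 22.4 kcal/mol; the two differ by 1.1 kcal/mol, with the dimethoxymethyl member the lower.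

The difference, the acetyl member's reaction energy less the dimethoxymethyl member's, is what a formal exchange would cost or give: the acetyl member's reaction forwards together with the dimethoxymethyl member's backwards.

Putting ωB97M-V/def2-TZVP in place of B3LYP-D3(BJ)/def2-SVP shifts the dimethoxymethyl member's reaction energy by +6.1 kcal/mol and the acetyl member's by +6.2 kcal/mol; the difference was +1.0 kcal/mol and becomes +1.1 kcal/mol: a change of 0.1 kcal/mol.

For this class the count runs over 189 pairs, which draw on 157 reactions: signs aside, the median is 7.4 kcal/mol for a reaction energy's shift and 0.3 kcal/mol for a difference's change, and 0.7 kcal/mol bounds the change in eight pairs out of ten; ranking is possible at B3LYP-D3(BJ)/def2-SVP for 50 pairs: at ωB97M-V/def2-TZVP the ranking comes out the same in 40, opposite in none, too close to call in 10; this pair was itself counted for the class.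

For one more pair from the class, carry the difference at B3LYP-D3(BJ)/def2-SVP over unchanged; eight times out of ten the difference at ωB97M-V/def2-TZVP lies within 0.7 kcal/mol of that; the ranking is kept in 40 of 50 ranked pairs; a difference changes by 0.3 kcal/mol in the median, a reaction energy on its own shifts by 7.4 kcal/mol: at least twice as much; agreement between the two settings is counted; the accuracy of either level is a separate matter.

Held against that rule, this pair's difference changes by 0.1 kcal/mol, within the rule's 0.7 kcal/mol; at B3LYP-D3(BJ)/def2-SVP no lower member can be named, while at ωB97M-V/def2-TZVP the dimethoxymethyl member lies lower.

How often such an estimate holds was counted on some computed cases of the class; for further cases it may hold less often.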